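`c1ccc([N+:8](=[CH2:3])[O-:9])cc1.N#CC[CH:4]=[CH2:1]`

Five atoms make up the ring in which the bonds change: C3, N8 and O9 of one molecule, C4 and C1 of the other. The three-atom partner is `c1ccc([N+:8](=[CH2:3])[O-:9])cc1`, in which the methylene carbon C3 is doubly bonded to N8, N8 carries a phenyl group and a formal positive charge, and O9 carries the formal negative charge. The two-atom partner is `N#CC[CH:4]=[CH2:1]`, whose terminal methylene C1 is doubly bonded to C4, and C4 bears the cyanomethyl group.

The product is `N#CC[C@@H:4]1[O:9][N:8](c2ccccc2)[CH2:3][CH2:1]1`. Reading it against the starting structures shows what has to happen. C3-C1 forms and O9-C4 forms, so the ring closes at both ends of the three-atom unit. C3-N8 drops to a single bond, and C1-C4 drops to a single bond. The oxygen ends up on the carbon that carries the cyanomethyl group, and the two methylene carbons end up joined. The transition state has the endo shape.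

Several things are open. Where do the atoms stand at the reactant end of the path? Where on the path does the transition state lie, and how high is it? Do the bond changes come in one go or in separate stages? And what does the ring look like at the product end?

Two conventions are needed for what comes next. On bonding, the bond orders are of Wiberg's kind, in the IAO basis and the charges are IAO charges. On energies, barriers are counted from the complex of the two partners; unless something else is named they are given in electronic energy, in the gas phase, at B3LYP-D3(BJ)/def2-SVP.

The place to begin is the reactant end, and the things to look at there are the two gaps that must close, carbon to carbon and oxygen to carbon. In the calculation, 1% into the stretch of the path in which the bonds change, the electronic energy at B3LYP-D3(BJ)/def2-SVP in the gas phase stands at 3.9 kcal/mol above the complex of the two partners; C3-C1 is 2.79 Å long (bond order 0.05), O9-C4 is 2.62 Å long (0.05).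

Next comes the question of the top of the path. According to the computed path, the transition state comes at 48% of the stretch of the path in which the bonds change. As for its character, judged by how far the bond changes have come, the transition state is early.

How high is that top? The optimised saddle point corresponds to a barrier of 13.1 kcal/mol in electronic energy above the complex of the two partners at B3LYP-D3(BJ)/def2-SVP in the gas phase. A second level of theory, applied to the same geometries, yields a barrier of 17.5 kcal/mol in electronic energy above the complex of the two partners at ωB97M-V/def2-TZVP//B3LYP-D3(BJ)/def2-SVP in the gas phase.

How many stages does the change take? Here along the path the bonds change in one stage. The two new bonds can each be located by their midpoints: C3-C1 reaches half of its change at 53% of the stretch of the path in which the bonds change, and O9-C4 reaches half of its change at 61% of that stretch.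

What remains is the product end, where the same two distances are to be looked at once more, now as bonds of the closed ring, along with the energy. There, 99% into the stretch of the path in which the bonds change, the electronic energy at B3LYP-D3(BJ)/def2-SVP in the gas phase stands at 20.1 kcal/mol below the complex of the two partners; C3-C1 is 1.57 Å long (bond order 0.97), O9-C4 is 1.60 Å long (0.85).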